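`COC(=O)c1ccc([CH2:6]/[CH:7]=[CH:9]\[CH:8]=[CH2:3])cc1`

C6 carries H6, a second hydrogen and a benzene ring with an ester group in the para position. C6 is also joined to C7, and the chain runs on through C9 and C8 to the methylene end C3. C7 and C9 share a double bond, as do C8 and C3. The step as drawn is `COC(=O)c1ccc([CH2:6]/[CH:7]=[CH:9]\[CH:8]=[CH2:3])cc1>>COC(=O)c1ccc(/[CH:6]=[CH:7]/[CH:9]=[CH:8]\[CH3:3])cc1`. The step drawn here, read from left to right, is a [1,5]-sigmatropic hydrogen shift. H6 leaves C6 and ends on C3: H6-C3 forms and H6-C6 breaks. In the same step C6-C7 rises to a double bond, C9-C8 rises to a double bond, C7-C9 drops to a single bond and C8-C3 drops to a single bond.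

From these structures one would expect the step to release energy. The forecaster reasoned that a saturated carbon separated the ring from the diene in the reactant. It reasoned that the product would join the ring directly to the new double bond and conjugate the whole chain with it. It thought that an internal alkene carrying a methyl group should be more stable than the former terminal one. Both effects were expected to make the step exothermic. The forecaster argued that a benzylic hydrogen should bring the barrier below that of a plain pentadiene. It reasoned that delocalisation in the cyclic transition state would extend into the ring. The ester group was thought to help slightly with partial negative character at C6.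

For the numbers that come next, energies are given in electronic energy at ωB97M-V/def2-TZVP//B3LYP-D3(BJ)/def2-SVP in the gas phase and a barrier is counted from the reactant at its lowest located minimum, unless something else is named. The hydrogen shift faces a barrier of 35.4 kcal/mol above the reactant at its lowest located minimum, in electronic energy at ωB97M-V/def2-TZVP//B3LYP-D3(BJ)/def2-SVP in the gas phase. The blind forecast of 31.0 kcal/mol for the barrier in electronic energy above the reactant at its lowest located minimum at ωB97M-V/def2-TZVP//B3LYP-D3(BJ)/def2-SVP in the gas phase came out 4.4 kcal/mol too low. The path has a starting point of its own, the minimum at its reactant end. From there the calculation gives a barrier of 32.9 kcal/mol above the minimum at the reactant end of the path, in electronic energy at ωB97M-V/def2-TZVP//B3LYP-D3(BJ)/def2-SVP in the gas phase.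

The same structures can be recomputed with other methods. The barrier in electronic energy above the reactant at its lowest located minimum in the gas phase, always with the saddle point and the minima on both sides as optimised at B3LYP-D3(BJ)/def2-SVP, comes to 30.9 kcal/mol at B3LYP-D3(BJ)/def2-SVP, 32.5 kcal/mol at B3LYP-D3(BJ)/def2-TZVP, 34.1 kcal/mol at M06-2X/6-31G(d), 34.8 kcal/mol at M06-2X/def2-TZVP and 35.4 kcal/mol at ωB97M-V/def2-TZVP. Changing the basis set alone within one functional, from B3LYP-D3(BJ)/def2-SVP to B3LYP-D3(BJ)/def2-TZVP//B3LYP-D3(BJ)/def2-SVP the barrier, counted from the reactant at its lowest located minimum, rises by 1.6 kcal/mol; both barriers are in electronic energy in the gas phase. A change of functional comes next: from B3LYP-D3(BJ)/def2-SVP to M06-2X/6-31G(d)//B3LYP-D3(BJ)/def2-SVP the barrier, counted from the reactant at its lowest located minimum, rises by 3.2 kcal/mol; both barriers are in electronic energy in the gas phase. The same functional appears once more with the other basis set, and from B3LYP-D3(BJ)/def2-SVP to M06-2X/def2-TZVP//B3LYP-D3(BJ)/def2-SVP the barrier, counted from the reactant at its lowest located minimum, rises by 3.9 kcal/mol; both barriers are in electronic energy in the gas phase.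

Continuum solvent enters last. At B3LYP-D3(BJ)/def2-SVP, in electronic energy, a conductor-like polarizable continuum model of acetonitrile in place of the gas phase moves the barrier, counted from the reactant at its lowest located minimum, by 0.1 kcal/mol: the two values count as about the same, and at B3LYP-D3(BJ)/def2-SVP, in electronic energy, the SMD (solvation model based on density) continuum model of acetonitrile in place of the gas phase moves the barrier, counted from the reactant at its lowest located minimum, by 0.1 kcal/mol: the two values count as about the same. A second solvent comes next. At B3LYP-D3(BJ)/def2-SVP, in electronic energy, a conductor-like polarizable continuum model of toluene in place of the gas phase moves the barrier, counted from the reactant at its lowest located minimum, by 0.1 kcal/mol: the two values count as about the same, and at B3LYP-D3(BJ)/def2-SVP, in electronic energy, the SMD (solvation model based on density) continuum model of toluene in place of the gas phase moves the barrier, counted from the reactant at its lowest located minimum, by 0.2 kcal/mol: the two values count as about the same.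

The step leads to the conjugated product. The step shows a reaction energy of -4.7 kcal/mol between the reactant and the product, each at its lowest located minimum, in electronic energy at ωB97M-V/def2-TZVP//B3LYP-D3(BJ)/def2-SVP in the gas phase. The blind forecast of -8.0 kcal/mol for the reaction energy in electronic energy between the reactant and the product, each at its lowest located minimum at ωB97M-V/def2-TZVP//B3LYP-D3(BJ)/def2-SVP in the gas phase came out 3.3 kcal/mol too low. The path shows a reaction energy of -4.2 kcal/mol between the minima at the two ends of the path, in electronic energy at ωB97M-V/def2-TZVP//B3LYP-D3(BJ)/def2-SVP in the gas phase. The path also has a reaction energy of -7.4 kcal/mol between the minima at the two ends of the path, in electronic energy at B3LYP-D3(BJ)/def2-SVP in the gas phase.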